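`C[C:3]#[N:5].N#[C:7][NH:1]O`

Look at the ring in which the bonds change: at the saddle point the reacting atoms N1, C3, N5 and C7 form a ring of four atoms. Where do these atoms come from? C3 and N5 are the carbon and the nitrogen of the triple bond in `C[C:3]#[N:5]`, whose C3 also carries a methyl group. N1 and C7 belong to `N#[C:7][NH:1]O`: N1 bears a hydrogen and a hydroxyl group, and C7 is the carbon of the cyano group attached to it.

Now read the product, `C/[C:3](=[N:5]/[C:7]#N)[NH:1]O`, and ask what has to happen. N1-C3 forms. N5-C7 forms. N1-C7 breaks, so the cyano group leaves N1 and ends on N5. The triple bond C3-N5 drops to a double bond. You can say it in words: the two atoms of the nitrile are set in between N1 and its cyano group.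

How high is the saddle point of such a four-membered exchange? For that you need a convention, and here it is: what follows is electronic energy at B3LYP-D3(BJ)/def2-SVP in the gas phase wherever nothing else is named, with each barrier counted from the separated molecules. The saddle point and the minima on both sides were optimised at that level, and its own result is a barrier in electronic energy above the separated molecules at B3LYP-D3(BJ)/def2-SVP in the gas phase that comes to 53.8 kcal/mol.

What do you get when other levels are applied to those same structures as single points? Take the closest relative by name to begin with. The calculation there yields a barrier in electronic energy above the separated molecules at B3LYP/def2-SVP//B3LYP-D3(BJ)/def2-SVP in the gas phase that comes to 58.2 kcal/mol. Set against the geometry's own level, in electronic energy in the gas phase, the change from B3LYP-D3(BJ)/def2-SVP to B3LYP/def2-SVP//B3LYP-D3(BJ)/def2-SVP raises the barrier, counted from the separated molecules, by 4.4 kcal/mol.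

Next comes a level with another functional and another basis set. Here you find a barrier in electronic energy above the separated molecules at M06-2X/def2-TZVP//B3LYP-D3(BJ)/def2-SVP in the gas phase that comes to 59.3 kcal/mol. What is the shift this time? Computed on the same footing, in electronic energy in the gas phase, the change from B3LYP-D3(BJ)/def2-SVP to M06-2X/def2-TZVP//B3LYP-D3(BJ)/def2-SVP raises the barrier, counted from the separated molecules, by 5.5 kcal/mol.

One level remains, and it shares its basis set with the one you have just seen. Its single points return a barrier in electronic energy above the separated molecules at ωB97M-V/def2-TZVP//B3LYP-D3(BJ)/def2-SVP in the gas phase that comes to 58.0 kcal/mol. And the shift against the level of the geometry? The comparison says that in electronic energy in the gas phase, the change from B3LYP-D3(BJ)/def2-SVP to ωB97M-V/def2-TZVP//B3LYP-D3(BJ)/def2-SVP raises the barrier, counted from the separated molecules, by 4.2 kcal/mol.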